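`c1csc([C:8]#[N+:1][O-:4])c1.COC(=O)[C:7](F)=[CH2:6]`

The ring in which the bonds change has five atoms, C8, N1 and O4 from one molecule and C7 and C6 from the other, and it belongs to the step `c1csc([C:8]#[N+:1][O-:4])c1.COC(=O)[C:7](F)=[CH2:6]>>COC(=O)[C@:7]1(F)[C:8](c2cccs2)=[N:1][O:4][CH2:6]1`. The step drawn here, read from left to right, is a 1,3-dipolar cycloaddition of a nitrile oxide to an alkene.

In `[O-:4][N+:1]#[C:8]c1cccs1`, C8 carries the thiophene ring and is bound to N1, which in turn carries O4; N1 bears a formal positive charge and O4 a formal negative one. In `[CH2:6]=[C:7](F)C(=O)OC`, C7 bears the fluorine and the ester group and is doubly bonded to C6, a methylene end. Two bonds form, C8-C7 and O4-C6, so the two ends of the chain C8, N1, O4 are joined to the two ends of the double bond. C7-C6 drops to a single bond, and C8-N1 drops from a triple to a double bond. The drawn product has no formal charges, and C7 carries four different substituents in it.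

How high does the saddle point stand above the two separated molecules? What becomes of that height as the kind of energy changes? And what becomes of it as the level of theory changes while the geometries stay fixed?

Here the level is ωB97M-V/def2-TZVP//B3LYP-D3(BJ)/def2-SVP in the gas phase, energies are told in electronic energy and a barrier is measured from the separated molecules, save where something else is named. The count starts from the bare electronic energy, and the calculation gives a 12.0 kcal/mol barrier above the separated molecules, in electronic energy at ωB97M-V/def2-TZVP//B3LYP-D3(BJ)/def2-SVP in the gas phase.

Zero-point energy is the next term, and the barrier stands as a 12.6 kcal/mol barrier above the separated molecules, in electronic energy with zero-point energy at ωB97M-V/def2-TZVP//B3LYP-D3(BJ)/def2-SVP in the gas phase. At B3LYP-D3(BJ)/def2-SVP in the gas phase, electronic energy with zero-point energy in place of electronic energy moves the barrier, counted from the separated molecules, by 0.6 kcal/mol: the two values count as about the same. Enthalpy comes next, with a 12.2 kcal/mol barrier above the separated molecules, in enthalpy at ωB97M-V/def2-TZVP//B3LYP-D3(BJ)/def2-SVP in the gas phase. At B3LYP-D3(BJ)/def2-SVP in the gas phase, enthalpy in place of electronic energy moves the barrier, counted from the separated molecules, by 0.2 kcal/mol: the two values count as about the same.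

Free energy is the next kind, with a 25.8 kcal/mol barrier above the separated molecules, in free energy (harmonic, 1 atm) at ωB97M-V/def2-TZVP//B3LYP-D3(BJ)/def2-SVP in the gas phase. At B3LYP-D3(BJ)/def2-SVP in the gas phase, free energy (harmonic, 1 atm) in place of electronic energy raises the barrier, counted from the separated molecules, by 13.8 kcal/mol. The treatment of the low modes is a further choice, and with it the calculation arrives at a 26.7 kcal/mol barrier above the separated molecules, in free energy (low modes after Grimme, 1 atm) at ωB97M-V/def2-TZVP//B3LYP-D3(BJ)/def2-SVP in the gas phase. At B3LYP-D3(BJ)/def2-SVP in the gas phase, free energy (low modes after Grimme, 1 atm) in place of electronic energy raises the barrier, counted from the separated molecules, by 14.7 kcal/mol.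

The standard state of a free energy for dissolved molecules is the reference concentration at which every species is counted, a molar scale in place of the pressure of a gas. On that scale the harmonic treatment yields a 23.9 kcal/mol barrier above the separated molecules, in free energy (harmonic, 1 M) at ωB97M-V/def2-TZVP//B3LYP-D3(BJ)/def2-SVP in the gas phase. At B3LYP-D3(BJ)/def2-SVP in the gas phase, free energy (harmonic, 1 M) in place of electronic energy raises the barrier, counted from the separated molecules, by 11.9 kcal/mol. With the low modes treated as before, the result is a 24.8 kcal/mol barrier above the separated molecules, in free energy (low modes after Grimme, 1 M) at ωB97M-V/def2-TZVP//B3LYP-D3(BJ)/def2-SVP in the gas phase. At B3LYP-D3(BJ)/def2-SVP in the gas phase, free energy (low modes after Grimme, 1 M) in place of electronic energy raises the barrier, counted from the separated molecules, by 12.8 kcal/mol.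

The second question concerns the level of theory, and the structures now stay as they are. On the geometries optimised at B3LYP-D3(BJ)/def2-SVP, the saddle point's and those of the minima on both sides, the barrier in electronic energy above the separated molecules in the gas phase comes to 7.5 kcal/mol at B3LYP-D3(BJ)/def2-SVP, 12.8 kcal/mol at M06-2X/6-311+G(d,p), 8.2 kcal/mol at PBE0-D3(BJ)/def2-SVP, 15.6 kcal/mol at ωB97X-D/def2-TZVP and 12.0 kcal/mol at ωB97M-V/def2-TZVP. Measured one comparison at a time, going from B3LYP-D3(BJ)/def2-SVP to M06-2X/6-311+G(d,p)//B3LYP-D3(BJ)/def2-SVP, in electronic energy in the gas phase, raises the barrier, counted from the separated molecules, by 5.3 kcal/mol. In a second comparison, going from B3LYP-D3(BJ)/def2-SVP to PBE0-D3(BJ)/def2-SVP//B3LYP-D3(BJ)/def2-SVP, in electronic energy in the gas phase, moves the barrier, counted from the separated molecules, by 0.7 kcal/mol: the two values count as about the same. In a third comparison, going from B3LYP-D3(BJ)/def2-SVP to ωB97X-D/def2-TZVP//B3LYP-D3(BJ)/def2-SVP, in electronic energy in the gas phase, raises the barrier, counted from the separated molecules, by 8.1 kcal/mol.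

Where does the step lead? It ends in the five-membered ring of `COC(=O)[C@@:7]1(F)[CH2:6][O:4][N:1]=[C:8]1c1cccs1`, which holds C8, N1, O4, C6 and C7. The step has a reaction energy of -31.0 kcal/mol between the minima at the two ends of the path, in electronic energy at B3LYP-D3(BJ)/def2-SVP in the gas phase. The step has a reaction energy of -40.8 kcal/mol between the minima at the two ends of the path, in electronic energy at ωB97M-V/def2-TZVP//B3LYP-D3(BJ)/def2-SVP in the gas phase.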